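How far does the barrier of this step differ from one level of theory to the next?

Start with the bonds, in the reaction as drawn: `C/[N+:8]([CH2-:4])=[CH:3]/[C:2](C)=O.FC(F)C[C:7]#[CH:6]>>C[N:8]1[CH2:4][CH:6]=[C:7](CC(F)F)[C@H:3]1[C:2](C)=O`. Two bonds have to be made, C3-C7 and C4-C6, and the drawing shows none that breaks outright. C3 carries the acetyl group, whose carbonyl carbon is C2. C4 is the methylene end on N8, C7 carries the difluoroethyl chain, and C6 is the terminal carbon of the alkyne. The drawn product holds a five-membered ring. As drawn, from left to right, this step is a 1,3-dipolar cycloaddition of an azomethine ylide to an alkyne.

The saddle point of this step and the minima on both sides were optimised at B3LYP-D3(BJ)/def2-SVP, and every other level here is a single point on those structures. Two questions stand open. What does each other level do to the barrier, and how high is the barrier at each of them? Unless something else is named, an energy here is an electronic energy at B3LYP-D3(BJ)/def2-SVP in the gas phase and a barrier is counted from the separated molecules.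

Take the shifts one at a time, beginning with the level that changes only the basis set: set against B3LYP-D3(BJ)/def2-SVP, B3LYP-D3(BJ)/def2-TZVP//B3LYP-D3(BJ)/def2-SVP raises the barrier, counted from the separated molecules, by 3.1 kcal/mol; both barriers are in electronic energy in the gas phase. Now come the levels with another method in them. Next in turn, set against B3LYP-D3(BJ)/def2-SVP, M06-2X/6-311+G(d,p)//B3LYP-D3(BJ)/def2-SVP raises the barrier, counted from the separated molecules, by 2.3 kcal/mol; both barriers are in electronic energy in the gas phase. For the level after it, set against B3LYP-D3(BJ)/def2-SVP, ωB97M-V/def2-TZVP//B3LYP-D3(BJ)/def2-SVP raises the barrier, counted from the separated molecules, by 3.5 kcal/mol; both barriers are in electronic energy in the gas phase. The last two levels share one method and differ in basis set. For the first of this pair, set against B3LYP-D3(BJ)/def2-SVP, ωB97X-D/def2-SVP//B3LYP-D3(BJ)/def2-SVP raises the barrier, counted from the separated molecules, by 2.2 kcal/mol; both barriers are in electronic energy in the gas phase. For the second, set against B3LYP-D3(BJ)/def2-SVP, ωB97X-D/def2-TZVP//B3LYP-D3(BJ)/def2-SVP raises the barrier, counted from the separated molecules, by 4.9 kcal/mol; both barriers are in electronic energy in the gas phase.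

And the barriers themselves? In the calculation, one set of structures, the saddle point and the minima on both sides as optimised at B3LYP-D3(BJ)/def2-SVP, gives a barrier in electronic energy above the separated molecules in the gas phase of 2.2 kcal/mol at B3LYP-D3(BJ)/def2-SVP, 5.3 kcal/mol at B3LYP-D3(BJ)/def2-TZVP, 4.5 kcal/mol at M06-2X/6-311+G(d,p), 5.7 kcal/mol at ωB97M-V/def2-TZVP, 4.4 kcal/mol at ωB97X-D/def2-SVP and 7.1 kcal/mol at ωB97X-D/def2-TZVP.

What separates the two sides of the reaction, the reactants apart and the relaxed product? We start from the level of the geometry, with a reaction energy that comes to -71.4 kcal/mol between the separate, relaxed molecules of the two sides, in electronic energy at B3LYP-D3(BJ)/def2-SVP in the gas phase. In the same order of levels, the next single point has a reaction energy that comes to -61.7 kcal/mol between the separate, relaxed molecules of the two sides, in electronic energy at B3LYP-D3(BJ)/def2-TZVP//B3LYP-D3(BJ)/def2-SVP in the gas phase. Then comes a reaction energy that comes to -69.8 kcal/mol between the separate, relaxed molecules of the two sides, in electronic energy at M06-2X/6-311+G(d,p)//B3LYP-D3(BJ)/def2-SVP in the gas phase. The level after it yields a reaction energy that comes to -72.4 kcal/mol between the separate, relaxed molecules of the two sides, in electronic energy at ωB97M-V/def2-TZVP//B3LYP-D3(BJ)/def2-SVP in the gas phase. The pair that shares one method closes the series, beginning with a reaction energy that comes to -79.9 kcal/mol between the separate, relaxed molecules of the two sides, in electronic energy at ωB97X-D/def2-SVP//B3LYP-D3(BJ)/def2-SVP in the gas phase. Its partner has a reaction energy that comes to -71.1 kcal/mol between the separate, relaxed molecules of the two sides, in electronic energy at ωB97X-D/def2-TZVP//B3LYP-D3(BJ)/def2-SVP in the gas phase.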